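Look at `O=[N:8][NH:1][CH2:7][CH3:3]` and at what it has to become, and begin where the forecaster began. The forecaster thought at once of a methyl group that would have to change partners inside a closed ring of four atoms. You can read the bookkeeping off the drawing yourself. The methyl carbon C3 is bonded to C7, C7 to N1, and N1 to the nitroso nitrogen N8. In the products, `[NH:1]=[CH2:7]` and `O=[N:8][CH3:3]`, the methyl group sits on N8. So C7-C3 breaks, N1-N8 breaks, C3-N8 forms, and C7-N1 rises to a double bond.

What did that suggest for the climb? The forecaster reasoned that the migrating methyl group would be bonded only weakly to C7 and to N8 at once, with poor overlap in a nearly square arrangement. It expected a barrier of the kind that goes with fragmentations cleaving a carbon-carbon single bond.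

Where on the path would the saddle point lie? The forecaster argued that the bonds given up and the bonds won should come to a roughly even exchange. It concluded that the transition state should then stand about midway, and its guess was central.

And the two distances? The forecaster judged N1-N8 to be the weakest of the bonds involved and expected it to be stretched already. It pictured the methyl carbon about equidistant between its old and its new partner, so that C3-N8 should still be long.

Now to the computed path itself. On its form, the path runs in one stage. Take the ring next, bond by bond. The optimised saddle point has C3-N8 at 2.19 Å at the transition state. On that distance, the forecast of 2.10 Å for C3-N8 came out 0.09 Å too short, which counts as a hit. The nitrogen-nitrogen bond starts as N1-N8 at 1.32 Å at the reactant end of the path, and the saddle point has N1-N8 at 1.99 Å at the transition state. The forecast of 1.95 Å for N1-N8 came out 0.04 Å too short, which counts as a hit. The third side of the ring goes from C7-C3 at 1.53 Å at the reactant end of the path to C7-C3 at 2.22 Å at the transition state.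

Lengths tell you where the atoms are. How much bonding is left between them? You need a convention for that: the bond orders are of Wiberg's kind, in the IAO basis and the charges are IAO charges, at B3LYP-D3(BJ)/def2-SVP. The saddle point then shows C3-N8 with a bond order of 0.42 at the transition state, C7-C3 with a bond order of 0.38 and N1-N8 with a bond order of 0.43. The bond that stays, on its way to the imine, is C7-N1 with a bond order of 1.45. Counted as progress, C3-N8 stands at 40% of its change in bond order, while C7-C3 stands at 63% of its change in bond order and N1-N8 stands at 68% of its change in bond order. Over the ring as a whole, the three forming and breaking bonds have made 57% of their change in bond order on average, and the analysis assigns a synchronicity of 0.85 at the transition state. As to the place of the saddle point on the path, the blind forecast that the transition state would be central holds: this is a central transition state.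

Does charge move while all this happens? Compare each atom with itself. For the methyl carbon you have C3 with a charge of -0.39 e at the reactant end of the path and C3 with a charge of -0.47 e at the transition state. For the amine nitrogen the pair is N1 with a charge of -0.19 e at the reactant end of the path and N1 with a charge of -0.42 e at the transition state.

That leaves the energies, and you need to know how they are counted: energies are given in electronic energy at M06-2X/def2-TZVP//B3LYP-D3(BJ)/def2-SVP in the gas phase, unless something else is named, and a barrier is counted from the minimum at the reactant end of the path. Between the two ends the calculation finds a 30.0 kcal/mol reaction energy in electronic energy between the minima at the two ends of the path at M06-2X/def2-TZVP//B3LYP-D3(BJ)/def2-SVP in the gas phase. At this level, the step runs further uphill than the roughly even exchange that the forecaster expected. How high is the pass? On the geometry's own level you get a barrier of 85.4 kcal/mol in electronic energy above the minimum at the reactant end of the path at B3LYP-D3(BJ)/def2-SVP in the gas phase. A second functional yields a barrier of 89.3 kcal/mol in electronic energy above the minimum at the reactant end of the path at ωB97M-V/def2-TZVP//B3LYP-D3(BJ)/def2-SVP in the gas phase. The third functional brings a barrier of 90.0 kcal/mol in electronic energy above the minimum at the reactant end of the path at M06-2X/def2-TZVP//B3LYP-D3(BJ)/def2-SVP in the gas phase. The verdict here is plain: the blind forecast of 58.0 kcal/mol for the barrier in electronic energy above the minimum at the reactant end of the path at M06-2X/def2-TZVP//B3LYP-D3(BJ)/def2-SVP in the gas phase came out 32.0 kcal/mol too low.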